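How high is the barrier here, and what do the changing bonds look like at the saddle point?

Let us begin with the drawn structures: `c1ccc(Cl)c(/[CH:4]=[CH:2]/C(=O)c2c3cnc(cn3cc2)-c2ccccc2)c1.[CH:8]1=[CH:5]C[CH:6]=[CH:7]1>>Clc1c(cccc1)[C@@H:4]1[C@@H:6]2[CH:7]=[CH:8][C@@H:5](C2)[C@H:2]1C(c1c2cnc(-c3ccccc3)cn2cc1)=O`. The substrate carries a double bond between C2 and C4. C2 is joined to the ketone carbonyl, whose other side is a fused heteroaromatic ring bearing a phenyl group. C4 is joined to a benzene ring with an ortho chlorine. The cyclopentadiene has double bonds between C5 and C8 and between C6 and C7, and a ring methylene links C5 and C6. In the product, C4-C6 and C2-C5 are new bonds, C2-C4 is a single bond, and the double bond lies between C7 and C8.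

The reaction is a Diels-Alder reaction.

Before any number, take the view of somebody who has only the drawings. The forecaster had the drawings, the changing bonds, the method and the questions, and no number. The forecaster reasoned that the ketone would polarize the alkene and would make C4 the more electrophilic end. It expected C6 to bond to C4 first, which should make C4-C6 the shorter of the new bonds and C2-C5 the longer. The forecaster judged that conjugation of the ortho-chlorophenyl ring with the alkene would compete with that polarization, and it expected the asynchrony to be moderate.

The forecaster then turned to the barrier. It thought that the lack of acid activation and the donating fused ring would weaken the carbonyl's pull on the alkene. It reasoned that a simple enone with this diene should mark the baseline, and it expected the aryl group on C4 and the lost conjugation to add to that barrier. It argued that attraction between the partners in the gas phase would be partly lost at the transition state, and that this should add to the barrier as well.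

Now for the calculation. The origin of both geometries and energies is the neural network potential OrbMol v2. The potential was built to copy ωB97M-V/def2-TZVPD. Geometries and energies both carry a correction from a small network trained on related steps at the potential's target DFT level. Gas-phase electronic energy is meant, measured from the two partners' complex. The calculation arrives at a 21.5 kcal/mol barrier. The blind forecast of 21.0 kcal/mol for the barrier lies 0.5 kcal/mol under the calculated value. For the step as a whole, the figure is a -21.9 kcal/mol reaction energy between the minima at either end. Only one starting arrangement and conformer of the partners was followed.

Now look inside the transition state. GFN2-xTB supplied both the charges and the Wiberg bond orders. The new bonds come with a C4-C6 bond order of 0.34 at the transition state and a C2-C5 bond order of 0.31. The double bond of the substrate shows a C2-C4 bond order of 1.42. Within the cyclopentadiene, the structure holds a C6-C7 bond order of 1.45, a C7-C8 bond order of 1.40 and a C8-C5 bond order of 1.47.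

For a yardstick, take the product, which has C4-C6 measuring 1.57 Å at the path's end and C2-C5 at 1.56 Å at the product end of the path.

Back at the saddle point, the optimised structure shows a C4-C6 distance of 2.16 Å in the transition state. The guess of 2.13 Å for C4-C6 is 0.03 Å shorter than the calculated value. Its partner bond appears as C2-C5 at 2.22 Å at the transition state. The forecast of 2.47 Å for C2-C5 is 0.25 Å longer than the calculated value. The carbonyl group on the alkene lies away from the diene (exo), and the other approach is not told here.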